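`COC(OC)[C@@H:1]([C:7](C)=[O:4])[SiH:8](C)C>>COC(OC)/[CH:1]=[C:7](\C)[O:4][SiH:8](C)C`

`C[C:7](=[O:4])[C@H:1](c1ccccn1)[SiH:8](C)C>>C/[C:7]([O:4][SiH:8](C)C)=[CH:1]\c1ccccn1`

Each of the two reactions drawn here, read from left to right, is a 1,3-shift of a silyl group from carbon to oxygen.

Both the dimethoxymethyl member and the 2-pyridyl member share one reacting frame. Each starts from a methyl ketone: the carbonyl carbon C7 bears a methyl group, a double bond to O4 and a single bond to C1. C1 is a stereocentre that carries one hydrogen and the silicon atom Si8, and Si8 in turn carries one hydrogen and two methyl groups. In both reactions Si8-O4 forms and Si8-C1 breaks. C1-C7 rises to a double bond, and C7-O4 drops to a single bond. The one group that is changed sits on C1 itself, an atom that loses a bond, and next to C7. In the dimethoxymethyl member this group is a carbon bearing one hydrogen and two methoxy groups. In the 2-pyridyl member it is a six-membered ring of five carbons and one nitrogen, joined to C1 through the ring carbon beside that nitrogen. Each product is a silyl enol ether: C1 keeps its hydrogen and the changed group, C7 keeps its methyl group, and O4 now carries the dimethylsilyl group.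

Each structure is the one optimised in the gas phase, with the solvent model added by a single-point calculation; both members' barriers are counted from the reactant at its lowest located minimum; a gap is called only where it is larger than 1.0 kcal/mol; the barriers are given in electronic energy, all of them at B3LYP-D3(BJ)/def2-SVP.

The dimethoxymethyl member comes to a barrier of 33.3 kcal/mol in the gas phase, the 2-pyridyl member to one of 27.0 kcal/mol; the gap is 6.3 kcal/mol, and the lower barrier is the 2-pyridyl member's.

In a conductor-like polarizable continuum model of acetonitrile one finds a barrier of 33.2 kcal/mol for the dimethoxymethyl member and of 27.9 kcal/mol for the 2-pyridyl member; between the two lies a gap of 5.3 kcal/mol, the 2-pyridyl member being the lower.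

The change from the gas phase to the conductor-like model of acetonitrile moves the dimethoxymethyl member's barrier by -0.1 kcal/mol and the 2-pyridyl member's by +0.9 kcal/mol; the 2-pyridyl member's barrier less the dimethoxymethyl member's makes a gap of -6.3 kcal/mol before the change and of -5.3 kcal/mol after, a move of 1.0 kcal/mol.

Among 196 counted pairs that 185 reactions of the class form, a single barrier moves by a median of 0.8 kcal/mol, the gap of a pair by a median of 0.5 kcal/mol, signs left aside; eight of ten gaps stay within 0.9 kcal/mol; counted over the 127 pairs whose gap is called in the gas phase: the same order in the conductor-like model of acetonitrile in 114, the other order in none, too close to call in 13; the count takes in this pair too.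

Should a further pair of this class come up, the gap in the gas phase stands for the gap in the conductor-like model of acetonitrile, give or take 0.9 kcal/mol in eight cases of ten; the barriers themselves move somewhat further: 0.8 kcal/mol in the median against 0.5 kcal/mol, less than twice as far; the 0.9 kcal/mol comes from the spread of the gaps' moves and says nothing of the error of the continuum model.

The gap of this pair moves by 1.0 kcal/mol, which lies beyond the 0.9 kcal/mol that covers eight cases of ten; the order of the two holds, with the 2-pyridyl member the lower in the gas phase as in the conductor-like model of acetonitrile.

How often such an estimate holds was counted on some computed cases of the class; for further cases it may hold less often.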